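`[CH:2]#[N+:6][NH-:3].C/[CH:5]=[CH:1]/C>>C[C@@H:5]1[CH:2]=[N:6][NH:3][C@H:1]1C`

`[CH:2]#[N+:6][NH-:3].C/[CH:5]=[CH:1]/C#N>>C[C@@H:5]1[CH:2]=[N:6][NH:3][C@H:1]1C#N`

The two reactions drawn here belong to one class: read from left to right, each is a 1,3-dipolar cycloaddition of a nitrile imine to an alkene.

In both reactions the first molecule is the same nitrile imine: C2 bears one hydrogen, N6 at the centre carries the formal positive charge, and N3, also bearing one hydrogen, carries the formal negative charge. The second molecule in both is an alkene whose C5-C1 double bond has a methyl group on C5. Two bonds form, C2-C5 and N3-C1, and none is drawn as breaking; C5-C1 drops to a single bond, and the C2-N6 triple bond of the nitrile imine is drawn as a double bond in the product. The one group that is changed stands directly on C1, an atom of the new N3-C1 bond: the methyl member has a methyl group there, the cyano member a cyano group. Each product is a five-membered ring of C5, C2, N6, N3 and C1, with stereocentres at C5 and C1.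

A barrier means, for both members, the height above the separated molecules; the numbers compared are electronic energies in the gas phase; the energies at both levels rest on the geometries optimised at B3LYP-D3(BJ)/def2-SVP; which barrier is the lower is said only for gaps over 1.0 kcal/mol.

For the methyl member the barrier at B3LYP-D3(BJ)/def2-SVP is 6.6 kcal/mol, for the cyano member it is 2.4 kcal/mol; the cyano member's is the lower by 4.2 kcal/mol.

The methyl member comes to a barrier of 8.6 kcal/mol at B3LYP-D3(BJ)/def2-TZVP, the cyano member to one of 4.8 kcal/mol; between the two lies a gap of 3.8 kcal/mol, the cyano member being the lower.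

The barriers move by +2.0 kcal/mol for the methyl member and by +2.4 kcal/mol for the cyano member between B3LYP-D3(BJ)/def2-SVP and B3LYP-D3(BJ)/def2-TZVP; taken as the cyano member's barrier less the methyl member's, the gap is -4.2 kcal/mol at B3LYP-D3(BJ)/def2-SVP and -3.8 kcal/mol at B3LYP-D3(BJ)/def2-TZVP, a move of 0.4 kcal/mol.

Over 52 counted pairs, made of 65 reactions of this class, by size, the median move is 2.4 kcal/mol for a barrier and 0.2 kcal/mol for a gap, and eight gaps of ten move by 0.4 kcal/mol or less; 33 of the pairs have a gap that is called at B3LYP-D3(BJ)/def2-SVP: at B3LYP-D3(BJ)/def2-TZVP the order is kept in 31 of these, turned round in none and too close to call in 2; this pair is among those counted.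

If a further pair of this class is in question, the gap at B3LYP-D3(BJ)/def2-TZVP is estimated as the gap at B3LYP-D3(BJ)/def2-SVP, plus or minus 0.4 kcal/mol in eight cases of ten; a barrier by itself moves by 2.4 kcal/mol in the median, at least twice as far as a gap (0.2 kcal/mol); how true either level is lies outside these numbers.

With 0.4 kcal/mol, the move of this pair's gap lies within the allowance of 0.4 kcal/mol; and the order stands: the lower barrier is the cyano member's at B3LYP-D3(BJ)/def2-SVP and at B3LYP-D3(BJ)/def2-TZVP.

How often such an estimate holds was counted on some computed cases of the class; for further cases it may hold less often.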